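The bonds to be made and broken carry their labels in `C/[N:3]=[N+:2](\C)[N-:7]C(=O)C(F)(F)F.COC(=O)C[C:5]#[CH:8]>>COC(=O)C[C:5]1=[CH:8][N:7](C(=O)C(F)(F)F)[N:2](C)[N:3]1C`: N3-C5 and N7-C8 are the two that form, and every pair of atoms bonded on the left stays bonded on the right.

As drawn, from left to right, this step is a 1,3-dipolar cycloaddition of an azimine to an alkyne.

What are the two molecules on the left? The azimine `C/[N:3]=[N+:2](\C)[N-:7]C(=O)C(F)(F)F` is a chain of three nitrogens, N3, N2 and N7. N3 carries a methyl group and is drawn with a double bond to N2. N2 carries a second methyl group and the formal positive charge. N7 carries the formal negative charge and a trifluoroacetyl group. The alkyne `[CH:8]#[C:5]CC(=O)OC` has its triple bond at the end of the chain: C8 bears a hydrogen, and C5 bears a methylene group joined to a methyl ester group.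

What happens at the reacting atoms? The new bond N3-C5 joins the nitrogen with the double bond to the alkyne carbon with the methylene group. The new bond N7-C8 joins the acylated nitrogen to the alkyne carbon with the hydrogen. N3-N2 drops to a single bond. C5-C8 drops from a triple bond to a double bond.

What stands on the right? The product `COC(=O)CC1=CN(C(=O)C(F)(F)F)N(C)N1C` is one molecule with a five-membered ring, made of three nitrogens and two carbons, and it is drawn with no formal charges.

Geometries, harmonic frequencies and energies are all computed at B3LYP-D3(BJ)/def2-SVP in the gas phase; throughout this class two molecules become one; both reaction energies are differences between the separate, relaxed molecules of the two sides, product side less reactant side. This step has an electronic reaction energy of -64.8 kcal/mol; with zero-point energy it stands at -60.2 kcal/mol: a correction of +4.6 kcal/mol. Every vibration keeps some energy even at absolute zero, its zero-point energy; where two molecules join, part of their translation and rotation turns into new vibrations, which add to the product side's zero-point energy. Leaving the class aside and counting all 22,029 computed steps in which two molecules become one, none larger than 28 non-hydrogen atoms, the middle one of the corrections is +4.5 kcal/mol; four in five stay between +3.4 kcal/mol and +5.6 kcal/mol; without a class to go by, the estimate is the electronic reaction energy plus 4.5 kcal/mol, give or take 1.1 kcal/mol. That margin comes from the classes counted, most of them cycloadditions, and holds less often outside them. In this class by itself 413 steps are counted: a median correction of +4.1 kcal/mol, with four in five from +3.6 kcal/mol to +4.5 kcal/mol; this step lies over that range. On a further step of the class the estimate of the reaction energy with zero-point energy is its electronic reaction energy plus 4.1 kcal/mol, give or take 0.5 kcal/mol (how far that range reaches from its median); neither margin says how accurate a reaction energy is at this level: each measures the spread of the correction. On this step, by the count of molecules alone, -64.8 kcal/mol plus 4.5 kcal/mol gives -60.3 kcal/mol, 0.1 kcal/mol from the computed -60.2 kcal/mol: inside the count's margin of 1.1 kcal/mol. The class's rule on this step: -64.8 kcal/mol plus 4.1 kcal/mol gives -60.7 kcal/mol, 0.5 kcal/mol from the computed -60.2 kcal/mol, inside the class's margin of 0.5 kcal/mol; of the two the rule by the count of molecules lands nearer; since the class's margin is the longer side of the class's range, a step beyond the end nearer the median can still lie inside that margin. On the same geometries the more reliable ωB97M-V/def2-TZVP gives this step an electronic reaction energy of -61.4 kcal/mol.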